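`C[C:2](=[O:3])[O:9][CH2:7][CH2:4]OC(=O)C(F)(F)F`

The bonds at stake, H4-O3, H4-C4 and C7-O9, are read from the labelled reaction `C[C:2](=[O:3])[O:9][CH2:7][CH2:4]OC(=O)C(F)(F)F>>C[C:2]([OH:3])=[O:9].O=C(O[CH:4]=[CH2:7])C(F)(F)F`. As drawn, from left to right, this step is an ester pyrolysis (syn elimination of an acid from a carboxylic or carbonic ester). The reactant `C[C:2](=[O:3])[O:9][CH2:7][CH2:4]OC(=O)C(F)(F)F` is a diester of ethylene glycol: the two carbons of its chain, C4 and C7, are joined to each other, and each carries two hydrogens. C7 holds O9, the single-bonded oxygen of an acetate group, whose carbon C2 also bears a methyl group and the carbonyl oxygen O3. C4 holds the ester oxygen of a trifluoroacetate group, and H4 is one of its two hydrogens. On the product side stand two molecules, acetic acid `C[C:2](=[O:9])[OH:3]` and vinyl trifluoroacetate `[CH2:7]=[CH:4]OC(=O)C(F)(F)F`. H4 passes from C4 to O3: H4-C4 breaks and the new bond H4-O3 forms. C7-O9 breaks, which parts the acetate group from the chain. C4-C7 rises to a double bond, the vinyl unit of the product, with its oxygen on C4 and two hydrogens on C7. In the acid, C2-O3 drops to a single bond and carries H4, while O9-C2 rises to a double bond. At the transition state the reacting atoms C2, O3, H4, C4, C7 and O9 form a ring of six atoms. All energies are electronic energies in the gas phase; by reaction energy is meant the difference between the separate, relaxed molecules of the two sides; the geometries come from B3LYP-D3(BJ)/def2-SVP and stay the same at both levels. At B3LYP-D3(BJ)/def2-SVP this step's reaction energy is 21.8 kcal/mol; at B3LYP-D3(BJ)/def2-TZVP it is 16.0 kcal/mol: the reaction energy shifts by -5.8 kcal/mol. Within the class, over 220 counted steps, the median shift is -5.3 kcal/mol and eight of ten fall between -6.3 kcal/mol and -4.7 kcal/mol; this step, one of those counted, lies inside that span. For a further step in this class, take 5.3 kcal/mol off its reaction energy at B3LYP-D3(BJ)/def2-SVP to estimate the one at B3LYP-D3(BJ)/def2-TZVP; the margin is 1.0 kcal/mol (how far the span above reaches from its median); the margin tells how well the one level can stand in for the other in this class, not how accurate either is. This step by the rule: 21.8 kcal/mol less 5.3 kcal/mol comes to 16.5 kcal/mol, against 16.0 kcal/mol at B3LYP-D3(BJ)/def2-TZVP, 0.5 kcal/mol away, inside the margin.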